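In `COC(OC)c1cc[c:4]([O:9][C:6](SC)=[S:5])cc1>>COC(OC)c1cc[c:4]([S:5][C:6](SC)=[O:9])cc1` the bond to be made is C4-S5 and the bond to be broken is C4-O9. The step drawn here, read from left to right, is a 1,3 shift of an aryl group from oxygen to sulfur in O-aryl thiono compounds.

What is the reactant? It is a benzene ring with two substituents on opposite ring positions. C4 is one of these ring carbons, and it bears O9. The ring carbon opposite C4 bears a dimethoxymethyl group: one carbon with one hydrogen and two methoxy groups.

What stands on the oxygen? O9 links C4 to C6, a carbon with three neighbours: O9, S5 by a double bond, and the sulfur of a methylthio group.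

How are C4 and S5 connected in the reactant? The atoms C4, O9, C6 and S5 make a chain of three bonds, with C4 at one end and S5 at the other. S5 carries no other substituent.

What is new in the product? C4 now bears S5, and O9 no longer carries the aryl group. O9-C6 rises to a double bond, and C6-S5 drops to a single bond. C6 is now a carbonyl carbon flanked by two sulfur atoms: S5, which carries the aryl group, and the sulfur of the methylthio group.

On geometries from B3LYP-D3(BJ)/def2-SVP throughout: electronic energies in the gas phase, with barriers from the reactant at its lowest located minimum. This step's barrier is 40.4 kcal/mol at B3LYP-D3(BJ)/def2-SVP and 41.9 kcal/mol at ωB97M-V/def2-TZVP: it moves by +1.5 kcal/mol. The moves of 253 steps computed alike in its class have the median +1.6 kcal/mol; eight of ten moves range from +1.0 kcal/mol to +2.2 kcal/mol: this step lies inside that span. For a next step of this class computed alike, add the class's median to its barrier at B3LYP-D3(BJ)/def2-SVP and allow 0.6 kcal/mol either way for the barrier at ωB97M-V/def2-TZVP: for eight of ten or more of the counted steps the allowance was enough. With nothing added this step's barriers at B3LYP-D3(BJ)/def2-SVP and at ωB97M-V/def2-TZVP lie 1.5 kcal/mol apart; the class's median added gives a sum of 42.0 kcal/mol, 0.1 kcal/mol away: within the allowance. This step is itself among the 253 steps counted.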